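The groups around the reacting atoms are the first thing to read in `O=[C:9]=[CH:8]Cl.C[Si](C)(C)CC[CH:2]=[O:4]>>C[Si](C)(C)CC[C@H:2]1[C@H:8](Cl)[C:9](=O)[O:4]1`. On the left stands chloroketene, `O=[C:9]=[CH:8]Cl`. Its C8 carries one chlorine and one hydrogen and is double-bonded to C9, and C9 has no neighbours beyond C8 and a doubly bonded oxygen. Beside it stands an aldehyde, `C[Si](C)(C)CC[CH:2]=[O:4]`. Its C2 carries one hydrogen, is double-bonded to O4, and has as its third neighbour a chain of two methylene groups that ends in a trimethylsilyl group. The silicon stands three bonds from C2, and none of its bonds take part in the change.

On the right stands `C[Si](C)(C)CC[C@@H:2]1[O:4][C:9](=O)[C@H:8]1Cl`, a four-membered lactone with three ring carbons and one ring oxygen. Now trace the atoms into that ring. O4, the aldehyde oxygen, ends up as the ring oxygen, bonded to C2 and to C9. C9 is the lactone carbonyl carbon. C8 stands between C9 and C2 and still bears its chlorine and its hydrogen. C2 still bears its hydrogen and the silyl chain. Both C2 and C8 are stereocentres as drawn, and the product is drawn as one stereoisomer.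

Counting bonds, two bonds form, C8-C2 and C9-O4, and no bond breaks outright. No atom is lost either: everything in the two partners is in the product. C8-C9 drops to a single bond and C2-O4 drops to a single bond. The whole change is written as one step, with one saddle point to ask about. How high is it?

No structure was relaxed in a solvent: each number there rests on single points at the gas-phase geometries and is set against the gas phase; energies are electronic, at B3LYP-D3(BJ)/def2-SVP, the barrier counted from the complex of the two partners; 0.5 kcal/mol or less counts as about the same. For this step the calculation arrives at a barrier of 19.6 kcal/mol in the gas phase. In the conductor-like model acetonitrile lowers the barrier by 2.6 kcal/mol and toluene lowers it by 1.2 kcal/mol. In SMD acetonitrile lowers the barrier by 3.4 kcal/mol and toluene lowers it by 1.7 kcal/mol. The two continuum models part most for acetonitrile: SMD gives a barrier 0.8 kcal/mol lower than the conductor-like model. The oxygen on C9 stays outside the ring as drawn. By charge is meant the IAO charge. The labelled atoms are, as drawn, C8 and C9 of the ketene and C2 and O4 of the aldehyde: C8-C2 and C9-O4 form, while C8-C9 and C2-O4 each drop to a single bond. At the transition state the labelled atoms bear about as much charge, signs aside, as at the reactant end of the path. In every 100 steps computed alike whose labelled atoms bear about as much charge, signs aside, at the transition state, acetonitrile in the conductor-like model lowers the barrier in 51, raises it in 16 and leaves it about the same in 33: this step belongs to the 51 with the lower barrier; in SMD acetonitrile lowers this step's barrier.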